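`C[CH2:7][N:5](N)[C:9](O)=[O:3]`

The methylene carbon C7 of an ethyl group is bonded to N5, and N5 also carries an amino group and the carbonyl carbon C9, which bears a hydroxyl group and the doubly bonded oxygen O3: `C[CH2:7][N:5](N)[C:9](O)=[O:3]>>C[CH2:7][O:3]/[C:9](O)=[N:5]/N`. Sorted by what happens to the bonds, this step stands with steps that start from one molecule, from two public data sets, recomputed alike, in which likewise a carbon-oxygen bond forms, a carbon-nitrogen bond breaks, a carbon-nitrogen single bond becomes a double bond and a carbon-oxygen double bond becomes a single bond. The class takes in which changing bonds share an atom and leaves out all else in a structure; in size the members go up to 10 non-hydrogen atoms. The reactant is a carbamic acid whose nitrogen is substituted by both the ethyl group and the amino group, and N5 has no hydrogen of its own. C7 carries a methyl group and two hydrogens, and O3 has no neighbour but C9. Reactant and product are isomers, both drawn without formal charges. The ethyl group passes from nitrogen to oxygen: C7-N5 breaks and C7-O3 forms. In the same step, C9-N5 rises to a double bond and C9-O3 drops to a single bond. At the saddle point, the reacting atoms C7, N5, C9 and O3 form a ring of four atoms. New in the product are the ethoxy group on C9, whose oxygen is O3, and the carbon-nitrogen double bond, which leaves N5 bearing the amino group and C9 as its two neighbours. Geometries from B3LYP-D3(BJ)/def2-SVP; on them electronic energies in the gas phase, barriers from the minimum at the reactant end of the path. 79.5 kcal/mol at M06-2X/def2-TZVP, 76.5 kcal/mol at ωB97M-V/def2-TZVP: this step's barrier moves by -3.0 kcal/mol between the two. That move has a median of -2.3 kcal/mol in its class (122 steps computed alike) and runs from -3.6 kcal/mol to -1.6 kcal/mol in eight of ten: this step lies inside that span. For a next step of this class computed alike, add the class's median to its barrier at M06-2X/def2-TZVP and allow 1.3 kcal/mol either way for the barrier at ωB97M-V/def2-TZVP: the sum lay that near in eight of ten or more of the steps counted. For this step the sum of 79.5 kcal/mol and the median is 77.2 kcal/mol; the barrier at ωB97M-V/def2-TZVP is 76.5 kcal/mol, 0.7 kcal/mol away, within the allowance; without the median the distance is 3.0 kcal/mol. This step is one of the 122 steps counted.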